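`[CH2:7]=[NH+:5][CH2-:3].C[C:8](C)=[CH:9]C1CC1`

Notes to self, drawing first. C7 is a methylene end doubly bonded to N5, which carries a formal positive charge. C3 is the other methylene end, with the formal negative charge. On the alkene side, C8 carries two methyl groups, and C9 carries one hydrogen and a cyclopropyl group. Written out, the step is `[CH2:7]=[NH+:5][CH2-:3].C[C:8](C)=[CH:9]C1CC1>>C[C:8]1(C)[CH2:7][NH:5][CH2:3][C@@H:9]1C1CC1`.

The step drawn here, read from left to right, is a 1,3-dipolar cycloaddition of an azomethine ylide to an alkene.

C7-C8 and C3-C9 form, C8-C9 and N5-C7 drop to single bonds, and a ring of five atoms closes with N5 in it.

What would one expect from the structures alone? The forecaster reasoned that the unstabilized ylide would have a very small frontier orbital gap to a simple alkene, so the intrinsic barrier should be low. The forecaster expected the alkene to work against this. It reasoned that an alkene with no activating group would be only a modest partner. It argued that bringing C7 up to the two-methyl carbon C8 would cost some energy. The forecaster concluded that the barrier should sit above that of the unsubstituted case. For the far end of the step the forecaster reasoned that trading one carbon-carbon pi bond and the delocalized ylide for two new carbon-carbon sigma bonds would be strongly downhill. It expected the new ring and the quaternary centre at C8 to trim that somewhat.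

Now the calculation. Unless the sentence names something else, read every energy as electronic energy at ωB97M-V/def2-TZVP on geometries from B3LYP-D3(BJ)/def2-SVP in the gas phase and every barrier as measured from the separated molecules. The climb to the saddle point comes out as a barrier of 4.6 kcal/mol at ωB97M-V/def2-TZVP//B3LYP-D3(BJ)/def2-SVP in the gas phase, in electronic energy, above the separated molecules. The blind forecast of 13.0 kcal/mol for the barrier in electronic energy above the separated molecules at ωB97M-V/def2-TZVP//B3LYP-D3(BJ)/def2-SVP in the gas phase came out 8.4 kcal/mol too high.

Next question: where does the count start? The second zero is the complex that the two partners form. Counted from there, the same saddle point carries a barrier of 11.5 kcal/mol at ωB97M-V/def2-TZVP//B3LYP-D3(BJ)/def2-SVP in the gas phase, in electronic energy, above the complex of the two partners. Counted from the complex of the two partners the barrier in electronic energy at B3LYP-D3(BJ)/def2-SVP in the gas phase is 8.5 kcal/mol higher than counted from the separated molecules. One caution: in a basis of this size each partner borrows the other's basis functions once the two are close, which lowers the complex and the transition state by a few kcal/mol against the separated molecules (basis-set superposition).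

Now the geometries stay put and only the energy method changes. With the saddle point and the minima on both sides kept as optimised at B3LYP-D3(BJ)/def2-SVP, the barrier in electronic energy above the separated molecules in the gas phase comes to 2.2 kcal/mol at B3LYP-D3(BJ)/def2-SVP, 10.2 kcal/mol at B3LYP/6-31G(d), 5.2 kcal/mol at B3LYP-D3(BJ)/def2-TZVP, 5.0 kcal/mol at M06-2X/def2-TZVP and 4.6 kcal/mol at ωB97M-V/def2-TZVP. Shifts against the geometry's own level come next. Taken in turn, going from B3LYP-D3(BJ)/def2-SVP to B3LYP/6-31G(d)//B3LYP-D3(BJ)/def2-SVP, in electronic energy in the gas phase, raises the barrier, counted from the separated molecules, by 8.0 kcal/mol. Next, going from B3LYP-D3(BJ)/def2-SVP to B3LYP-D3(BJ)/def2-TZVP//B3LYP-D3(BJ)/def2-SVP, in electronic energy in the gas phase, raises the barrier, counted from the separated molecules, by 3.0 kcal/mol. And going from B3LYP-D3(BJ)/def2-SVP to M06-2X/def2-TZVP//B3LYP-D3(BJ)/def2-SVP, in electronic energy in the gas phase, raises the barrier, counted from the separated molecules, by 2.8 kcal/mol.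

Last, where the step leads. The path ends at a reaction energy of -64.2 kcal/mol at ωB97M-V/def2-TZVP//B3LYP-D3(BJ)/def2-SVP in the gas phase, in electronic energy, between the minima at the two ends of the path. The same two minima show a reaction energy of -54.3 kcal/mol at B3LYP-D3(BJ)/def2-SVP in the gas phase, in electronic energy, between the minima at the two ends of the path. The separate molecules give a reaction energy of -71.0 kcal/mol at ωB97M-V/def2-TZVP//B3LYP-D3(BJ)/def2-SVP in the gas phase, in electronic energy, between the separate, relaxed molecules of the two sides. The blind forecast of -48.0 kcal/mol for the reaction energy in electronic energy between the separate, relaxed molecules of the two sides at ωB97M-V/def2-TZVP//B3LYP-D3(BJ)/def2-SVP in the gas phase came out 23.0 kcal/mol too high.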